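`Cl[C:8]1=[CH:1][CH:6]=[CH:3]C1.CO/[CH:9]=[CH:4]/C=O`

Bonds to make: C8-C9 and C3-C4, with the labels as they stand in `Cl[C:8]1=[CH:1][CH:6]=[CH:3]C1.CO/[CH:9]=[CH:4]/C=O>>CO[C@H:9]1[C@@:8]2(Cl)C[C@H:3]([CH:6]=[CH:1]2)[C@@H:4]1C=O`. The step drawn here, read from left to right, is a Diels-Alder reaction.

One molecule is `Cl[C:8]1=[CH:1][CH:6]=[CH:3]C1`, a cyclopentadiene carrying one chlorine. Its five-membered ring runs through C8, C1, C6 and C3, and an unlabelled methylene carbon closes the ring between C3 and C8. C8 bears the chlorine and has a double bond to C1, C6 has a double bond to C3, and a single bond joins C1 and C6. Each of C1, C6 and C3 bears one hydrogen. The other molecule is `CO/[CH:9]=[CH:4]/C=O`, an open chain of three carbons ending in an aldehyde group. C9 bears the methoxy group and one hydrogen, C4 bears the aldehyde group and one hydrogen, and the two groups stand trans across the C9-C4 double bond as drawn.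

The pairing as drawn joins chlorine-bearing C8 to methoxy-bearing C9, and C3 to C4, the carbon with the aldehyde group. Nothing has to break outright. C8-C1, C6-C3 and C9-C4 each drop to a single bond, and C1-C6 rises to a double bond. At the saddle point the reacting atoms form a ring of six atoms, and the geometry there is endo, with the aldehyde carbonyl group s-cis to the C9-C4 double bond.

The product is `CO[C@@H:9]1[C@@H:4](C=O)[C@H:3]2[CH:6]=[CH:1][C@:8]1(Cl)C2`. New in it is a bicyclic norbornene skeleton, with the old methylene carbon as the bridge between C3 and C8. C8 is now a bridgehead bearing the chlorine, C3 is the other bridgehead with its hydrogen, C9 is a saturated ring carbon with the methoxy group, and C4 is one with the aldehyde group.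

The geometries come from B3LYP-D3(BJ)/def2-SVP; the barriers, electronic energies in the gas phase, count from the separated molecules. 20.6 kcal/mol at M06-2X/def2-TZVP, 20.2 kcal/mol at ωB97M-V/def2-TZVP: this step's barrier moves by -0.4 kcal/mol between the two. Among the 3,831 steps of its class computed alike the median move is +0.7 kcal/mol; between -0.2 kcal/mol and +1.2 kcal/mol lie eight of ten: this step lies under the lower end of that span. What to allow for on a next step of this class computed alike: 0.9 kcal/mol around the barrier at M06-2X/def2-TZVP with the class's median added, as in eight of ten or more of these steps. For this step the sum did not come within the allowance: 21.3 kcal/mol, 1.1 kcal/mol from its barrier at ωB97M-V/def2-TZVP.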